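The forecaster could see the drawn structures, the list of bonds that change, and the ring of the transition state; the forecaster could see no energy, no length and no bond order from the calculation. The reactant `C=[CH:7][C:3](=C)[CH:9](C)[OH:6]` is a dienol: C9 bears a methyl group and the hydroxyl group O6-H6, and it is joined to C3, which is the inner carbon of the diene and the neighbour of C7. The products are the aldehyde `C[CH:9]=[O:6]`, the cumulene `C=[C:7]=[C:3]=C` and dihydrogen `[H][H]`. Reading the two sides against each other, C7-H7 breaks, O6-H6 breaks, C9-C3 breaks, and H6-H7 forms. The six reacting atoms H6, O6, C9, C3, C7 and H7 close a ring at the transition state.

From these structures the forecaster reasoned toward the barrier as follows. The forecaster argued that the vinylic bond to hydrogen at the diene carbon is strong and would have to be given up along with the hydroxyl bond. It reasoned that a bond between two hydrogen atoms would pay back energy only once the two atoms stand very close. The forecaster thought that the methyl group and the diene would help the developing carbonyl carbon and the developing charge separation, but it judged that neither would count for much. The forecaster assumed that the cumulated product would be costly to make, so the saddle point was expected on the product side. In the forecaster's view the carbon-carbon bond should therefore be strongly stretched there, and the distance between the two hydrogen atoms should already approach that of the free molecule.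

Now the geometry of the saddle point. The calculation starts from C9-C3 at 1.53 Å at the reactant end of the path and O6-H6 at 0.97 Å. At the top of the path it gives 0.87 Å for H6-H7 and 1.62 Å for C7-H7 and 2.28 Å for C9-C3 and 1.45 Å for O6-H6 at the transition state. The finished dihydrogen shows H6-H7 at 0.76 Å at the product end of the path. For what comes next, by bond order is meant the Wiberg bond order in the IAO basis, by charge the IAO charge. On how the change is spread over the ring, on average the four forming and breaking bonds stand at 70% of their change in bond order at the transition state, and the calculation gives a synchronicity of 0.97 at the transition state. As for the course of the reaction, the path has a single stage.

The energy remains. By convention, what follows is electronic energy at B3LYP-D3(BJ)/def2-SVP in the gas phase wherever nothing else is named, with each barrier counted from the minimum at the reactant end of the path. The calculation gives a barrier of 99.4 kcal/mol in electronic energy above the minimum at the reactant end of the path at B3LYP-D3(BJ)/def2-SVP in the gas phase. The products lie at a reaction energy of 59.2 kcal/mol in electronic energy between the minima at the two ends of the path at B3LYP-D3(BJ)/def2-SVP in the gas phase.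

The verdicts come item by item. On the height of the climb: the blind forecast of 68.0 kcal/mol for the barrier in electronic energy above the minimum at the reactant end of the path at B3LYP-D3(BJ)/def2-SVP in the gas phase came out 31.4 kcal/mol too low. On the place of the saddle point along the path: the blind forecast that the transition state would be late holds: the transition state is late. On the carbon-carbon distance: the blind forecast of 2.15 Å for C9-C3 at the transition state came out 0.13 Å too short, which counts as a hit. On the distance between the two hydrogen atoms: the forecast of 0.98 Å for H6-H7 came out 0.11 Å too long, which counts as a hit. On the same geometries the more reliable ωB97M-V/def2-TZVP gives this step a barrier of 110.3 kcal/mol and a reaction energy of +64.7 kcal/mol.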